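`C[C@H:4]1[CH:9]=[C:7](C2CC2)[CH2:5][C:6]1=[O:2]`

Two bonds have to be broken, C4-C6 and C5-C6, and no bond has to be made between atoms that are unbonded in the reactant. The reaction is drawn as `C[C@H:4]1[CH:9]=[C:7](C2CC2)[CH2:5][C:6]1=[O:2]>>C/[CH:4]=[CH:9]/[C:7](C1CC1)=[CH2:5].[C-:6]#[O+:2]`. The step drawn here, read from left to right, is a cheletropic loss of carbon monoxide from a cyclic ketone to a diene.

The reactant, `C[C@H:4]1[CH:9]=[C:7](C2CC2)[CH2:5][C:6]1=[O:2]`, is a five-membered carbocycle whose ring runs through C4, C9, C7, C5 and C6 and closes back on C4. C6 is the carbonyl carbon: it is double-bonded to O2 and singly bonded to its two ring neighbours, C4 and C5. C4 is a stereocentre, and besides its ring bonds to C6 and C9 it carries a methyl group and one hydrogen. C5 is a methylene carbon bonded to C6 and C7. The one carbon-carbon double bond of the ring is C9-C7, where C9 carries one hydrogen and C7 carries a cyclopropyl group. C9 is bonded to C4 and C7 to C5, so each end of this double bond stands next to one of the two carbons attached to C6. The cyclopropyl ring is the same on both sides of the reaction as drawn.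

Once C4-C6 and C5-C6 are broken, C6 and O2 make up a separate molecule, carbon monoxide, `[C-:6]#[O+:2]`, in which C6-O2 rises to a triple bond, drawn with a formal negative charge on C6 and a formal positive charge on O2. C4, C9, C7 and C5 make up the open-chain diene `[CH2:5]=[C:7](/[CH:9]=[CH:4]/C)C1CC1`: C4-C9 and C7-C5 each rise to a double bond, and C9-C7 drops to a single bond. In this diene C4 bears the methyl group in a trans arrangement across its double bond to C9, C7 bears the cyclopropyl group, and C5 is a terminal methylene end.

In this class one molecule passes through the saddle point; level, geometries and harmonic frequencies: B3LYP-D3(BJ)/def2-SVP; an ideal gas, 298.15 K, 1 atm; barriers count from the reactant at its lowest located minimum. Added here are the changes in zero-point energy and thermal enthalpy and the entropy term, which is minus the temperature times the change in entropy. This reaction's barrier: 52.8 kcal/mol in electronic energy, 49.6 kcal/mol in free energy; the correction is -3.2 kcal/mol. By itself the entropy term is -1.0 kcal/mol: on one molecule's way to the saddle point, translation and nearly all rotation stay as they were. 383 reactions counted for the class: a median correction of -3.0 kcal/mol, four in five between -3.6 kcal/mol and -2.4 kcal/mol; here it lies inside that range. What to try on a further reaction of the class: take off 3.0 kcal/mol, allow a margin of 0.6 kcal/mol; at least four cases in five stayed inside that. Here: 49.8 kcal/mol with the median correction, 49.6 kcal/mol by the calculation: 0.2 kcal/mol apart, inside the margin.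

How often such an estimate holds was counted on some computed cases of the class; for further cases it may hold less often.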